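`C/[C:5](C1OCCO1)=[S+:4]\[O-:7].FC(F)(F)[C:3]#[CH:2]>>C[C@@:5]1(C2OCCO2)[S:4][O:7][CH:2]=[C:3]1C(F)(F)F`

`C/[C:5](c1ccc(Br)cc1)=[S+:4]\[O-:7].FC(F)(F)[C:3]#[CH:2]>>C[C@:5]1(c2ccc(Br)cc2)[S:4][O:7][CH:2]=[C:3]1C(F)(F)F`

The two reactions drawn here belong to one class: read from left to right, each is a 1,3-dipolar cycloaddition of a sulfine (a thiocarbonyl oxide) to an alkyne.

One group is changed between the two structures, and it stands on C5. The 1,3-dioxolan-2-yl member carries there a saturated five-membered ring with two oxygens, joined through the carbon between those oxygens; the 4-bromophenyl member carries a benzene ring with a bromine opposite the point of attachment. C5 gains a bond in the reaction, so the changed group sits directly on a reacting atom. Otherwise both sulfines are built alike: C5 also bears a methyl group and is double-bonded to S4, which holds a positive charge and carries O7 with a negative charge. The partner in both members is one terminal alkyne: C2 bears the hydrogen and C3 bears a trifluoromethyl group. Two bonds form, C5-C3 and O7-C2, and the sulfine's ends C5 and O7 add across the triple bond. C5-S4 drops to a single bond, and C3-C2 is left as a double bond. No atom departs. Each product is a five-membered ring holding one sulfur, one oxygen and three carbons. Around it the atoms run C5, S4, O7, C2, C3 and back to C5. The trifluoromethyl group stays on C3, and C5 is now a stereocentre holding the methyl group and the changed group.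

All barriers here come from one level, B3LYP-D3(BJ)/def2-SVP, in the gas phase; one set of geometries, from B3LYP-D3(BJ)/def2-SVP, serves both kinds of energy, and the harmonic frequencies come from there too; a barrier means, for both members, the height above the separated molecules; no lower barrier is named where the two lie within 1.0 kcal/mol; zero-point-corrected means that the zero-point energy of the harmonic vibrations is added to the electronic energy.

In electronic energy the calculation gives 8.7 kcal/mol for the 1,3-dioxolan-2-yl member and 6.6 kcal/mol for the 4-bromophenyl member: the 4-bromophenyl member has the lower barrier, by 2.1 kcal/mol.

In the zero-point-corrected energy the barrier is 9.9 kcal/mol for the 1,3-dioxolan-2-yl member and 7.7 kcal/mol for the 4-bromophenyl member; the 4-bromophenyl member's is the lower by 2.2 kcal/mol.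

The change from electronic energy to the zero-point-corrected energy moves the 1,3-dioxolan-2-yl member's barrier by +1.2 kcal/mol and the 4-bromophenyl member's by +1.1 kcal/mol; the gap, the 4-bromophenyl member's barrier less the 1,3-dioxolan-2-yl member's, goes from -2.1 kcal/mol to -2.2 kcal/mol: a move of 0.1 kcal/mol.

With 562 pairs of 457 reactions of this class counted, 1.0 kcal/mol is the median size of a barrier's move and 0.1 kcal/mol that of a gap's; eight of ten gaps move by 0.3 kcal/mol or less; 276 of the pairs have a gap that is called in electronic energy: in the zero-point-corrected energy the order is kept in 256 of these, turned round in none and too close to call in 20; this pair is one of those counted.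

When a further pair of the class is taken up, the gap in electronic energy carries over to the zero-point-corrected energy as it is, within 0.3 kcal/mol in eight cases of ten; the barriers themselves move at least twice as far: 1.0 kcal/mol in the median against 0.1 kcal/mol; none of these numbers says how accurate the harmonic treatment is.

Worked on this pair: a move of 0.1 kcal/mol, within the allowance of 0.3 kcal/mol; the 4-bromophenyl member has the lower barrier in electronic energy and in the zero-point-corrected energy alike: the order holds.

How often such an estimate holds was counted on some computed cases of the class; for further cases it may hold less often.

The def2-SVP basis is too small for the bonds of oxidised sulfur. Outside that comparison, on the same geometries, the more reliable ωB97M-V/def2-TZVP gives electronic barriers of 19.8 kcal/mol for the 1,3-dioxolan-2-yl member and 17.2 kcal/mol for the 4-bromophenyl member.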